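`CC[B:1](CC)[C@H:6]1[CH:4]=[CH:5][CH:7]=[C:2]1C(F)F`

Start with the ring, because everything happens on it. You have five carbons: C6, C4, C5, C7 and C2. C6 carries a hydrogen and, through B1, the diethylboryl group. Its two ring neighbours are C4, which bears only a hydrogen, and C2, which bears the difluoromethyl group. The double bonds as drawn are C4-C5 and C7-C2. Here is the step: `CC[B:1](CC)[C@H:6]1[CH:4]=[CH:5][CH:7]=[C:2]1C(F)F>>CC[B:1](CC)[C@@H:4]1[CH:6]=[C:2](C(F)F)[CH:7]=[CH:5]1`. Which bonds must change? B1-C4 forms and B1-C6 breaks. C6-C2 and C5-C7 each rise to a double bond, while C4-C5 and C7-C2 each drop to a single bond. So the boryl group leaves C6 for C4, and the difluoromethyl group stays on C2. The step drawn here, read from left to right, is a [1,5]-sigmatropic shift of a boryl group around a cyclopentadiene ring.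

What does this step cost, and how far does that number differ from level to level? You can answer neither from the drawing. The saddle point and the minima on both sides were optimised at B3LYP-D3(BJ)/def2-SVP, and every other level here is a single point on those structures. Now for the energies: unless something else is named, barriers are counted from the reactant at its lowest located minimum and given in electronic energy, in the gas phase, at B3LYP-D3(BJ)/def2-SVP. The calculation gives a barrier of 7.6 kcal/mol at B3LYP-D3(BJ)/def2-SVP in the gas phase, in electronic energy, above the reactant at its lowest located minimum, and beside it stands a 3.6 kcal/mol reaction energy at B3LYP-D3(BJ)/def2-SVP in the gas phase, in electronic energy, between the reactant and the product, each at its lowest located minimum.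

What happens if you change the basis set alone? The climb comes out as a barrier of 7.6 kcal/mol at B3LYP-D3(BJ)/def2-TZVP//B3LYP-D3(BJ)/def2-SVP in the gas phase, in electronic energy, above the reactant at its lowest located minimum, with a 1.6 kcal/mol reaction energy at B3LYP-D3(BJ)/def2-TZVP//B3LYP-D3(BJ)/def2-SVP in the gas phase, in electronic energy, between the reactant and the product, each at its lowest located minimum. Going from B3LYP-D3(BJ)/def2-SVP to B3LYP-D3(BJ)/def2-TZVP//B3LYP-D3(BJ)/def2-SVP, in electronic energy in the gas phase, moves the barrier, counted from the reactant at its lowest located minimum, by 0.0 kcal/mol: the two values count as about the same.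

Next come two levels that keep that basis set and change the functional. The first brings a barrier of 6.7 kcal/mol at ωB97X-D/def2-TZVP//B3LYP-D3(BJ)/def2-SVP in the gas phase, in electronic energy, above the reactant at its lowest located minimum, with a 1.5 kcal/mol reaction energy at ωB97X-D/def2-TZVP//B3LYP-D3(BJ)/def2-SVP in the gas phase, in electronic energy, between the reactant and the product, each at its lowest located minimum. Going from B3LYP-D3(BJ)/def2-SVP to ωB97X-D/def2-TZVP//B3LYP-D3(BJ)/def2-SVP, in electronic energy in the gas phase, moves the barrier, counted from the reactant at its lowest located minimum, by 0.9 kcal/mol: the two values count as about the same. The second brings a barrier of 6.1 kcal/mol at ωB97M-V/def2-TZVP//B3LYP-D3(BJ)/def2-SVP in the gas phase, in electronic energy, above the reactant at its lowest located minimum, with a 1.6 kcal/mol reaction energy at ωB97M-V/def2-TZVP//B3LYP-D3(BJ)/def2-SVP in the gas phase, in electronic energy, between the reactant and the product, each at its lowest located minimum. Going from B3LYP-D3(BJ)/def2-SVP to ωB97M-V/def2-TZVP//B3LYP-D3(BJ)/def2-SVP, in electronic energy in the gas phase, lowers the barrier, counted from the reactant at its lowest located minimum, by 1.5 kcal/mol.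

And the two levels left? One differs from the level of the geometries in both functional and basis set, the other in functional alone. Take the first of these: here you find a barrier of 5.4 kcal/mol at M06-2X/6-31G(d)//B3LYP-D3(BJ)/def2-SVP in the gas phase, in electronic energy, above the reactant at its lowest located minimum, with a 3.3 kcal/mol reaction energy at M06-2X/6-31G(d)//B3LYP-D3(BJ)/def2-SVP in the gas phase, in electronic energy, between the reactant and the product, each at its lowest located minimum. Going from B3LYP-D3(BJ)/def2-SVP to M06-2X/6-31G(d)//B3LYP-D3(BJ)/def2-SVP, in electronic energy in the gas phase, lowers the barrier, counted from the reactant at its lowest located minimum, by 2.2 kcal/mol. For the second you find a barrier of 4.3 kcal/mol at PBE0-D3(BJ)/def2-SVP//B3LYP-D3(BJ)/def2-SVP in the gas phase, in electronic energy, above the reactant at its lowest located minimum, with a 2.6 kcal/mol reaction energy at PBE0-D3(BJ)/def2-SVP//B3LYP-D3(BJ)/def2-SVP in the gas phase, in electronic energy, between the reactant and the product, each at its lowest located minimum. Going from B3LYP-D3(BJ)/def2-SVP to PBE0-D3(BJ)/def2-SVP//B3LYP-D3(BJ)/def2-SVP, in electronic energy in the gas phase, lowers the barrier, counted from the reactant at its lowest located minimum, by 3.3 kcal/mol.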